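Start at the reactant end of the path, before any bond has started to change, with the reaction as drawn: `COC(=O)C[C:9]#[N+:8][S-:6].C[Se][CH:7]=[CH2:5]>>COC(=O)C[C:9]1=[N:8][S:6][C@H:7]([Se]C)[CH2:5]1`. The step drawn here, read from left to right, is a 1,3-dipolar cycloaddition of a nitrile sulfide to an alkene.

I read this the way I read any scheme, one starting material at a time. The left-hand molecule is a short chain. A methyl ester sits at one end, its carbonyl carbon joined to a methylene, and that methylene is joined to C9. C9 is triple-bonded to N8, and N8 is bonded to S6, which ends the chain. As drawn, N8 carries a formal plus charge and S6 a formal minus charge. N8 bears no group of its own, and S6 has no other neighbour.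

The right-hand molecule is a small alkene, with C7 and C5 joined by a double bond. C5 is the bare end, with two hydrogens on it. C7 carries one hydrogen and a selenium atom, and that selenium carries a methyl group.

Now match up the ends. Two bonds form in this step. C9-C5 is a new bond, between the carbon carrying the ester side chain and the bare end of the alkene. S6-C7 is a new bond, between the sulfur and the alkene carbon carrying selenium. Nothing is drawn as breaking outright. C9-N8 drops to a double bond, from the triple bond on the left. C5-C7 drops to a single bond. The nitrogen and the sulfur stay joined.

The product `COC(=O)C[C:9]1=[N:8][S:6][C@H:7]([Se]C)[CH2:5]1` is a five-membered ring of three carbons, one nitrogen and one sulfur, with a carbon-nitrogen double bond inside it. C9 keeps its side chain, the methylene and the ester group. C5 is now a ring methylene between C9 and C7. C7 holds S6, C5, its hydrogen and the methylseleno group, and it is drawn as a stereocentre of one definite hand. The selenium sits directly on a reacting carbon, and the ester group sits one methylene away from another.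

How far have C9-C5 and S6-C7 come at the saddle point of this path?

A bond's progress is the share made of its change in Wiberg bond order from end to end of the path; the energies, electronic, in the gas phase, at B3LYP-D3(BJ)/def2-SVP, count from the complex of the two partners. 11.9 kcal/mol is the barrier, -36.6 kcal/mol the reaction energy. The saddle point in numbers: C9-C5 2.16 Å (bond order 0.31) and S6-C7 3.01 Å (bond order 0.19). The 410 steps of its class, computed alike, have a median of 27% for how far the two forming bonds have come at the saddle point, and eight of ten lie between 22% and 32%; here it is 25% on the mean: this step lies inside that span. These steps split at their median reaction energy, -33.6 kcal/mol: the more downhill half has its saddle points at a median of 26%, the other half at 29%: in this class the bonds have come less far at the saddle points of the more downhill steps; this step is of the more downhill half. Its class beside two others computed alike, in the order of their median reaction energies; each gives that median and the median of how far the bonds have come at the saddle points: this step's class, 410 steps: -33.6 kcal/mol, 27%; a 1,3-dipolar cycloaddition of a nitrone to an alkene, 415 steps: -20.9 kcal/mol, 39%; a 1,3-shift of a silyl group from nitrogen to oxygen, 46 steps: +9.2 kcal/mol, 51%. In this step's class the bonds have come within 5 points of the class's median in eight of ten or more of the steps: so much to allow for on a next step of the class; less far the more downhill that next step is. For steps of this kind the more reliable ωB97M-V/def2-TZVP puts the reaction energy about 10 kcal/mol lower than B3LYP-D3(BJ)/def2-SVP does, which would make it about -47 kcal/mol for this step. ωB97M-V/def2-TZVP also gives this step a barrier of 16.0 kcal/mol. At ωB97M-V/def2-TZVP the median reaction energy for this step's class would be about -44 kcal/mol in place of -33.6 kcal/mol.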